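`[CoH:4]<-1(<-[C-]#[O+])(<-[C-:5]#[O+])(<-[CH2:1]=[CH:3]1[C@@]1(c2n3c(c(ncn3)N)cc2)O[C@H](CO)[C@@H](O)[C@H]1O)<-[C-]#[O+]`

The sugar ring with its hydroxyl groups and its hydroxymethyl group stays the same on both sides of the step, and the fused nitrogen ring pair with its amino group stays as well; both meet at the carbon that carries C3. `[CoH:4]<-1(<-[C-]#[O+])(<-[C-:5]#[O+])(<-[CH2:1]=[CH:3]1[C@@]1(c2n3c(c(ncn3)N)cc2)O[C@H](CO)[C@@H](O)[C@H]1O)<-[C-]#[O+]>>[Co:4](<-[C-]#[O+])(<-[C-:5]#[O+])(<-[C-]#[O+])[CH2:1][CH2:3][C@]1(c2n3c(c(N)ncn3)cc2)[C@@H]([C@@H]([C@@H](CO)O1)O)O`. Arrows mark atoms through which ligands lend electrons to the metal, and arrows from neighbouring carbons stand together for one side-on hold. In the starting complex Co4 carries three carbon monoxide ligands. The same metal also carries H4 and the alkene C1-C3, and C5 is the labelled carbon of a carbonyl ligand. The step is a hydride shift from cobalt to the inner carbon of a bound alkene. The end form is a cobalt alkyl: the drawing keeps the bond from Co4 to C1, and C3 now carries the former H4 and stays joined to the sugar carbon. The neural network potential OrbMol v2 gave both energies and geometries; OrbMol v2 imitates ωB97M-V/def2-TZVPD, and a small network taught at that level on similar steps corrected both geometries and energies. Which spin state applies? The complex was treated as a singlet throughout. How does the alkene lie against the metal hydride? The alkene starts turned across the bond from Co4 to H4 and has not fully lined up at the transition state. Which place does C5 take on the metal? At the start C5 stands opposite H4 on Co4, and at the end it stands beside H4. Which contacts change along the way? C3-H4 forms while Co4-H4 and Co4-C3 turn into an agostic contact. Does the metal let go of H4 and C3? The drawing omits it, but at the end H4 and C3 are still held by Co4, an agostic contact. The new bond on carbon comes first in the geometry. At the transition state C3-H4 is 1.65 Å, in the second minimum 1.17 Å. The metal side follows. Co4-H4 goes from 1.47 Å in the first minimum to 1.49 Å at the saddle point and to 1.76 Å in the second minimum. Co4-C3 is 2.09 Å in the first minimum, 2.11 Å at the saddle and 2.23 Å in the second minimum. The alkene carbons and the carbonyl ligand complete the picture. C3-C1 comes to 1.40 Å in the transition structure, against 1.39 Å in the first minimum and 1.50 Å in the second minimum. At the transition state Co4-C1 is 2.05 Å, in the second minimum 1.96 Å. Co4-C5 is 1.83 Å in the first minimum, 1.79 Å at the saddle point and 1.77 Å in the second minimum. At the transition state the angle Co4-H4-C3 comes to 84°. The energies come next. Values are gas-phase electronic energy, counted from the starting form. The step climbs over a 7.2 kcal/mol barrier. One starting conformer stands behind the barrier. The step ends 2.7 kcal/mol below its start, which leaves an activation barrier of 9.9 kcal/mol for the way back. Zero-point energy is left out of the electronic energies, and a hydrogen moves in this step. Which other forms of the complex entered the calculation? Forms with the ligands rearranged were not computed. Which other parts of the molecule were tested? No other reactive group of the molecule was tested. The calculation did not choose which carbon ends on cobalt; the drawing set it.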